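`COC(=O)c1ccc([C:6]2=[C:8](Cl)[CH2:4][O:5][C:9](=O)[CH2:7]2)cc1>>COC(=O)c1ccc([C:6]([C:8](Cl)=[CH2:4])=[CH2:7])cc1.O=[C:9]=[O:5]`

`C[C:6]1=[C:8](Cl)[CH2:4][O:5][C:9](=O)[CH2:7]1>>C[C:6]([C:8](Cl)=[CH2:4])=[CH2:7].O=[C:9]=[O:5]`

Read from left to right, both reactions drawn here are of one class: each is a retro-hetero-Diels-Alder loss of carbon dioxide from a 3,6-dihydro-2-pyranone to a diene.

What stays the same in the 4-(methoxycarbonyl)phenyl member and the methyl member is the ring and every bond change within it. Each reactant is a six-membered cyclic ester. Going round the ring, C9 carries a carbonyl oxygen outside the ring and is bonded to the ring oxygen O5; O5 is bonded to the methylene carbon C4; C4 is bonded to C8, which carries a chlorine; C8 is joined by a double bond to C6; C6 is bonded to the methylene carbon C7; and C7 closes the ring at C9.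

Two ring bonds break, C7-C9 and C4-O5. C7-C6 rises to a double bond, C8-C4 rises to a double bond, O5-C9 rises to a double bond, and C6-C8 drops to a single bond.

The one group that differs stands on C6: a 4-(methoxycarbonyl)phenyl group in the 4-(methoxycarbonyl)phenyl member, a methyl group in the methyl member. C6 belongs to neither breaking bond. It is bonded directly to C7, one end of C7-C9, and it is shared by C7-C6 and C6-C8.

The products of each reaction are carbon dioxide, which holds C9, O5 and the carbonyl oxygen, and a diene with the carbon chain C7, C6, C8, C4, in which the chlorine stays on C8 and the varied group on C6.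

Either member's barrier starts from the reactant at its lowest located minimum; each structure is the one optimised at B3LYP-D3(BJ)/def2-SVP, whatever the level of its energy; two barriers that lie 1.0 kcal/mol or less apart count as too close to call; electronic energy and the gas phase hold for every barrier here.

At B3LYP-D3(BJ)/def2-SVP the barrier is 39.7 kcal/mol for the 4-(methoxycarbonyl)phenyl member and 41.3 kcal/mol for the methyl member: the 4-(methoxycarbonyl)phenyl member has the lower one, by 1.6 kcal/mol.

At B3LYP-D3(BJ)/def2-TZVP one finds a barrier of 37.0 kcal/mol for the 4-(methoxycarbonyl)phenyl member and of 38.1 kcal/mol for the methyl member: the 4-(methoxycarbonyl)phenyl member has the lower one, by 1.1 kcal/mol.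

The barriers move by -2.7 kcal/mol for the 4-(methoxycarbonyl)phenyl member and by -3.2 kcal/mol for the methyl member between B3LYP-D3(BJ)/def2-SVP and B3LYP-D3(BJ)/def2-TZVP; the gap between the two, counted as the methyl member's barrier less the 4-(methoxycarbonyl)phenyl member's, changes from +1.6 kcal/mol to +1.1 kcal/mol, by 0.5 kcal/mol.

Taking the counted pairs of the class together, 387 pairs of 306 reactions, by size, the median move is 3.0 kcal/mol for a barrier and 0.4 kcal/mol for a gap, and eight gaps of ten move by 0.8 kcal/mol or less; counted over the 267 pairs whose gap is called at B3LYP-D3(BJ)/def2-SVP: the same order at B3LYP-D3(BJ)/def2-TZVP in 244, the other order in none, too close to call in 23; this pair is among those counted.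

Turning to a further pair of the class, what the gap is at B3LYP-D3(BJ)/def2-SVP serves as the estimate at B3LYP-D3(BJ)/def2-TZVP, and 0.8 kcal/mol is what eight of ten keep within; a single barrier is another matter: its median move, 3.0 kcal/mol, is at least twice the gap's, 0.4 kcal/mol; what is counted is how the change of level carries through a pair, not the error of either level.

The gap of this pair moves by 0.5 kcal/mol, which lies within the 0.8 kcal/mol of eight in ten; the pair's order holds: the 4-(methoxycarbonyl)phenyl member has the lower barrier at B3LYP-D3(BJ)/def2-SVP and at B3LYP-D3(BJ)/def2-TZVP.

How often such an estimate holds was counted on some computed cases of the class; for further cases it may hold less often.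

With the geometries unchanged, a better level, ωB97M-V/def2-TZVP, gives barriers of 45.8 kcal/mol for the 4-(methoxycarbonyl)phenyl member and 46.1 kcal/mol for the methyl member.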